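`C[C:4]([CH3:6])=[CH:5]/[CH:8]=[N:2]/C(F)(F)F`

H6-N2 has to be made and H6-C6 has to be broken in `C[C:4]([CH3:6])=[CH:5]/[CH:8]=[N:2]/C(F)(F)F>>C[C:4](=[CH2:6])/[CH:5]=[CH:8]\[NH:2]C(F)(F)F`. The step drawn here, read from left to right, is a [1,5] sigmatropic shift of hydrogen from a methyl group, cis to the imine carbon and facing the lone pair of nitrogen, to the nitrogen of a 1-azadiene, giving a dienamine. The reactant `C[C:4]([CH3:6])=[CH:5]/[CH:8]=[N:2]/C(F)(F)F` is an open chain with no ring. C6 is a methyl carbon with three hydrogens, H6 among them, and it is attached to C4. C4 also bears a second methyl group and is double-bonded to C5. C5 bears one hydrogen and is singly bonded to C8, which bears one hydrogen and is double-bonded to N2. N2 bears no hydrogen in the reactant, and its one substituent is a trifluoromethyl group, joined through that group's carbon. H6-C6 breaks and H6-N2 forms in the same step. C6-C4 rises to a double bond, which leaves C6 as a methylene end with two hydrogens. C4-C5 drops to a single bond, C5-C8 rises to a double bond, and C8-N2 drops to a single bond. N2 in the product `[CH2:6]=[C:4](C)/[CH:5]=[CH:8]\[NH:2]C(F)(F)F` bears the former H6, C8 and the trifluoromethyl group. In this class one molecule passes through the saddle point; its barriers here are measured from the reactant at its lowest located minimum, at B3LYP-D3(BJ)/def2-SVP, on that level's own geometries and harmonic frequencies, the gas ideal at 1 atm, 298.15 K. Three terms lead from the electronic barrier to the free energy of activation: zero-point energy, thermal enthalpy, and minus the temperature times the entropy, each as a change. A barrier of 24.8 kcal/mol in free energy stands beside this step's electronic barrier of 27.6 kcal/mol: the correction is -2.8 kcal/mol. With 193 of the class's steps counted the median correction is -1.8 kcal/mol; four in five range from -2.2 kcal/mol to -1.2 kcal/mol; the step told here lies under that range. Once 1.8 kcal/mol was taken off, the electronic barrier came within the margin, 0.6 kcal/mol, of the barrier in free energy in at least four of five counted steps; estimate a further step likewise. On this step the rule predicts 25.8 kcal/mol, the calculation finds 24.8 kcal/mol, 1.0 kcal/mol away, outside the margin.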